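`O=[S@:1]1[CH2:6][C:8](c2c(F)c(F)c(F)c(F)c2F)=[CH:3][CH2:7][O:5]1`

The bonds that have to be broken are C6-S1 and C7-O5, both labelled in `O=[S@:1]1[CH2:6][C:8](c2c(F)c(F)c(F)c(F)c2F)=[CH:3][CH2:7][O:5]1>>O=[S:1]=[O:5].Fc1c(F)c(F)c([C:8](=[CH2:6])[CH:3]=[CH2:7])c(F)c1F`. As drawn, from left to right, this step is a retro-hetero-Diels-Alder loss of sulfur dioxide from a sultine to a diene. The reactant's ring has six members; going round from sulfur it runs S1, C6, C8, C3, C7, O5 and back to S1. S1 is a stereocentre as drawn: it bears an unlabelled oxygen by a double bond outside the ring, plus C6 and O5 by single bonds. C6 and C7 are both methylene carbons, C6 on sulfur and C7 on oxygen. C8 and C3 share the ring's carbon-carbon double bond, C3 with one hydrogen and C8 with the pentafluorophenyl group, a benzene ring carrying five fluorines. C6-S1 breaks and C7-O5 breaks, so the ring opens at two places and gives two molecules. O5-S1 rises to a double bond, and S1 leaves as sulfur dioxide, `O=[S:1]=[O:5]`, holding O5 and the unlabelled oxygen, each by a double bond, with no stereocentre left. C6-C8 rises to a double bond, C3-C7 rises to a double bond, and C8-C3 drops to a single bond. That leaves the diene `[CH2:7]=[CH:3][C:8](=[CH2:6])c1c(F)c(F)c(F)c(F)c1F`: C6 and C7 are now methylene ends, and C8 holds the pentafluorophenyl group on an inner carbon of the diene. At the saddle point the reacting atoms form a ring of six atoms, exo in shape. The geometries come from B3LYP-D3(BJ)/def2-SVP; the barriers, electronic energies in the gas phase, count from the reactant at its lowest located minimum. Between M06-2X/def2-TZVP and ωB97M-V/def2-TZVP this step's barrier moves by -0.6 kcal/mol: from 27.5 kcal/mol to 26.9 kcal/mol. Of its class 78 steps are computed alike: for them that move has a median of -0.1 kcal/mol, and eight of ten lie between -0.9 kcal/mol and +0.5 kcal/mol: this step lies inside that span. A small median move, -0.1 kcal/mol: on a next step of this class computed alike allow for 0.8 kcal/mol around the barrier at M06-2X/def2-TZVP with the median added: so near the sum came to the barrier at ωB97M-V/def2-TZVP in eight of ten or more of these steps. On this step itself 27.5 kcal/mol with the median added gives 27.4 kcal/mol, 0.5 kcal/mol from the 26.9 kcal/mol at ωB97M-V/def2-TZVP: within that allowance.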